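What does a reader see first in `O[C+:2]1[N-:5][C+:9]([NH-:3])N[CH2:7]1` set beside `O[c:2]1[n:5][c:9]([NH2:3])[nH][cH:7]1`? The forecaster thought first of a hydrogen changing places inside one molecule. To the forecaster the reactant was a charge-separated tautomer lacking the ring delocalisation of the product. It reasoned that this imbalance should pull the barrier down. The forecaster argued against that with the cramped geometry of the transfer: the hydrogen would have to be handed over on a bent line, and the carbon would carry developing negative character poorly. It judged that the lone pair on nitrogen would not be well aligned toward the hydrogen. Weighing the two sides, the forecaster expected a barrier above that of a proton transfer between heteroatoms, though not an extreme one. On the geometry, the forecaster reasoned that the bond from carbon to hydrogen would resist partial cleavage and that the basic nitrogen would hold the hydrogen closely. It concluded that the transition state would be central.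

What can be read off the drawings without any calculation? H7 stands on the ring carbon C7 in the reactant and on the exocyclic nitrogen N3 in the product. C7-H7 breaks and N3-H7 forms. The reacting atoms form a ring of five atoms at the transition state.

What has to be known next is where H7 stands at the saddle point. For reference, the calculation gives C7-H7 at 1.10 Å in the reactant as the data set optimised it, and N3-H7 at 1.01 Å in the product as the data set optimised it. At the saddle point it gives lengths of 1.69 Å for C7-H7 and 1.42 Å for N3-H7 at the transition state. Is this a true saddle point? The calculation finds a single imaginary frequency of 1799i cm-1.

Lengths alone do not say what share of each bond remains, and a definition is needed: by bond order is meant the Wiberg bond order in the IAO basis, by charge the IAO charge, at B3LYP-D3(BJ)/def2-SVP on the data set's geometries. With that, the calculation gives a C7-H7 bond order of 0.42 at the transition state and an N3-H7 bond order of 0.45. On the share of each change: C7-H7 has made 55% of its change in bond order, and N3-H7 has made 49% of its change in bond order. For the pair, on average the two forming and breaking bonds stand at 52% of their change in bond order. Does the ring skeleton take part? The calculation gives an N3-C9 bond order of 1.44, a C2-C7 bond order of 1.17 and an N5-C2 bond order of 1.52, and beside them a C9-N5 bond order of 1.18. And does H7 carry charge like a proton? The calculation puts a charge of 0.14 e on H7 in the reactant as the data set optimised it and a charge of 0.13 e on H7 at the transition state.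

How high is the saddle point? A convention comes before any energy: what follows is electronic energy at ωB97X-D3/def2-TZVP in the gas phase wherever nothing else is named, with each barrier counted from the reactant as the data set optimised it. Bond orders, charges and any energy named at B3LYP-D3(BJ)/def2-SVP are ours, on the geometries of the data set of Grambow, Pattanaik and Green; the energies at ωB97X-D3/def2-TZVP are that set's own; it checked that the motion of the imaginary mode fits the bonds that change, and it reports no path followed down from the saddle point. The data set lists this step in the opposite direction: the side told here as the reactant is the one that it lists as the product, and the barrier told here is counted from the data set's own energies of the saddle point and of that side. The calculation then gives a barrier of 90.8 kcal/mol in electronic energy at ωB97X-D3/def2-TZVP in the gas phase (above the reactant as the data set optimised it). For the balance between the two sides it gives a -2.1 kcal/mol reaction energy in electronic energy at ωB97X-D3/def2-TZVP in the gas phase (between the two sides as the data set optimised them). The way back shows a 92.9 kcal/mol reverse barrier in electronic energy at ωB97X-D3/def2-TZVP in the gas phase (above the product as the data set optimised it).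

Now the items one at a time. On the barrier: the blind forecast of 36.0 kcal/mol for the barrier in electronic energy at ωB97X-D3/def2-TZVP in the gas phase (above the reactant as the data set optimised it) came out 54.8 kcal/mol too low. On the breaking bond: the blind forecast of 1.36 Å for C7-H7 at the transition state came out 0.33 Å too short. On the forming bond: the forecast of 1.30 Å for N3-H7 came out 0.12 Å too short, which counts as a hit. On the character of the saddle point: the blind forecast that the transition state would be central holds: the saddle point is central.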